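The phenyl member is drawn as `[CH:5]#[CH:4].c1ccc(O[BH:3]Oc2ccccc2)cc1>>c1ccc(O[B:3](Oc2ccccc2)[CH:5]=[CH2:4])cc1`, and the cyclopropyl member as `[CH:5]#[CH:4].C1CC1O[BH:3]OC1CC1>>C1CC1O[B:3](OC1CC1)[CH:5]=[CH2:4]`. The two reactions drawn here belong to one class: read from left to right, each is a hydroboration of an alkyne by a free monomeric borane, boron and hydrogen adding to one side over four centres.

The alkyne stays the same in both reactions: acetylene, with carbons C4 and C5 joined by a triple bond and one hydrogen on each. The boron partner keeps the same core as well, for B3 carries the hydrogen H3 and two oxygen atoms. The bond changes are also common to both reactions. The new bonds C5-B3 and C4-H3 form, and B3-H3 breaks. C5-C4, a triple bond in the alkyne, is drawn as a double bond in the product. Neither oxygen gains or loses a bond as drawn.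

One group differs from one member to the other, and it stands twice in each borane, once on each oxygen. The phenyl member has a six-membered aromatic carbon ring there, which makes its borane diphenoxyborane. The cyclopropyl member has a three-membered saturated carbon ring there, which makes its borane dicyclopropoxyborane. Each ring is bonded through one of its carbons to oxygen. The group therefore stands on no reacting atom, nor directly next to one: the oxygen lies between it and B3.

The products are the vinylboronic esters of phenol and of cyclopropanol. In each, B3 keeps its two oxygens and is bonded to C5, and C4 bears the former H3 and its original hydrogen.

The barriers are given in electronic energy, all of them at B3LYP-D3(BJ)/def2-SVP; gaps of 1.0 kcal/mol or less are left uncalled; each structure is the one optimised in the gas phase, with the solvent model added by a single-point calculation; a barrier means, for both members, the height above the separated molecules. In the gas phase, the phenyl member has a barrier of 22.9 kcal/mol and the cyclopropyl member one of 29.6 kcal/mol; between the two lies a gap of 6.7 kcal/mol, the phenyl member being the lower. In a conductor-like polarizable continuum model of acetonitrile the calculation gives 21.4 kcal/mol for the phenyl member and 28.0 kcal/mol for the cyclopropyl member; between the two lies a gap of 6.6 kcal/mol, the phenyl member being the lower. The phenyl member's barrier moves by -1.5 kcal/mol from the gas phase to the conductor-like model of acetonitrile, the cyclopropyl member's by -1.6 kcal/mol; the gap between the two, counted as the cyclopropyl member's barrier less the phenyl member's, changes from +6.7 kcal/mol to +6.6 kcal/mol, by 0.1 kcal/mol. Taking the counted pairs of the class together, 37 pairs of 43 reactions, a single barrier moves by a median of 1.0 kcal/mol, the gap of a pair by a median of 0.5 kcal/mol, signs left aside; eight of ten gaps stay within 1.3 kcal/mol; the order that is called in the gas phase, in 30 pairs, stands in the conductor-like model of acetonitrile in 30, is turned round in none and is too close to call in none; this pair is among those counted. For a further pair of this class, carry the gap over from the gas phase to the conductor-like model of acetonitrile unchanged and allow 1.3 kcal/mol, which covers eight cases of ten; a barrier by itself moves by 1.0 kcal/mol in the median, at least twice as far as a gap (0.5 kcal/mol); what is counted is what the change of medium does to a pair's gap, not the error of the continuum model. The gap of this pair moves by 0.1 kcal/mol, which lies within the 1.3 kcal/mol that covers eight cases of ten; and the order stands: the lower barrier is the phenyl member's in the gas phase and in the conductor-like model of acetonitrile.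

How often such an estimate holds was counted on some computed cases of the class; for further cases it may hold less often.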